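Here is the structure on our board: `CC1=CC[C@H](CC1)C(C)(C)[O:4][C@H:10]1[C@H:3]([OH:6])[C@@H:2]([OH:11])[C@@H:5]([C@@H:9]([CH2:7]O)[O:1]1)[OH:8]`. OrbMol v2 (a neural network potential) yielded both energies and geometries. We start at the methyl group on the alkene of the carbocycle, walk round that ring to the carbon bearing the side chain, and step onto a quaternary carbon with its pair of methyl groups. From there O4 carries us to C10, where O1, the ring oxygen of the sugar, also sits. What happens here is a tetrahydropyran ring passing out of its chair. The moving part is C10-C3-C2-C5-C9-O1. Around it we read hydroxyl groups at O6 on C3, O11 on C2 and O8 on C5, while C9 holds the hydroxymethyl arm through C7, and the whole terpene-like tail hangs from C10 through O4. How do these groups stand on the ring at the start? Which shape does the ring reach? How deep is its pucker along the way? And what does the step cost us? O4 on C10 is equatorial, O6 on C3 is equatorial, O11 on C2 is equatorial, O8 on C5 is equatorial and C7 on C9 is equatorial in the starting chair. From the chair the ring goes over to a twist-boat. The potential approximates ωB97M-V/def2-TZVPD. The total pucker of the ring moves from 0.59 Å through 0.58 Å in the transition structure to 0.72 Å. Barriers start from the starting minimum, in gas-phase electronic energy. On the board we write a climb of 9.2 kcal/mol to the saddle point. A single starting conformer underlies the barrier. Counted from the start, the final form is 7.5 kcal/mol higher. Beside it we write 1.7 kcal/mol for the reverse step. The step ends before the other chair, which was not computed.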